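`[CH2:5]1[C:8]([NH:1]S(=O)(=O)c2ccc(OCc3cc(C)nc4c3cccc4)cc2)([C:3](NO)=O)[CH2:9][CH2:10][N:2]([C:6](=O)[CH3:4])[CH2:7]1`

Next to the moving ring I find three groups. A sulfonamide nitrogen, N1, and a hydroxamic acid carbon, C3, share C8. An acetyl group sits on N2, across the ring from C8. `[CH2:5]1[C:8]([NH:1]S(=O)(=O)c2ccc(OCc3cc(C)nc4c3cccc4)cc2)([C:3](NO)=O)[CH2:9][CH2:10][N:2]([C:6](=O)[CH3:4])[CH2:7]1` Out past the sulfonyl I see a benzene ring, then an ether link to a methylquinoline. None of that tail belongs to the ring. The moving part is C10-C9-C8-C5-C7-N2, and the bond from N2 to C10 completes it. The motion is a piperidine ring moving out of its chair. I begin with the substituents on C8: the chair is the one in which N1 on C8 is axial and C3 on C8 is equatorial. Whether this chair is the lower of the two was not computed. The two minima are a chair and a boat-like form. The source of structures and energies is OrbMol v2, a neural network potential.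

The forecaster began from the cost of inverting an all-carbon chair and shaved it a little, because the amide nitrogen N2 was flattened by its acetyl group and had no axial preference to lose. That flattened centre, with its short ring bonds and relaxed torsions, was taken to ease the transition state, provided the acetyl plane did not twist out of conjugation. At C8, the axial sulfonamide nitrogen was thought to suffer syn-axial contacts that leaving the chair would partly relieve. The geminal pair there was also mistakenly thought to resist closing the ring angle, which such a pair in fact tends to narrow, and it threatened flagpole contacts, so the forecaster supposed the ring would pick a twist that put C8 at a favourable site. The hydrogen bond between the hydroxamic acid and the sulfonyl group was judged to survive the motion largely intact, helping and hurting little. The final call was a barrier slightly below the all-carbon value and an endpoint well above the chair.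

Now I turn to the calculation. Barriers start from the starting minimum, in gas-phase electronic energy. The ring faces a 4.1 kcal/mol barrier. The barrier rests on one starting conformer. The guess of 9.5 kcal/mol for the barrier ended up 5.4 kcal/mol too high. I move on to the end point. The second minimum sits 1.2 kcal/mol above the first. The ring then pays 2.9 kcal/mol for the reverse step. The guess for the end minus the start, 4.5 kcal/mol, turned out 3.3 kcal/mol too high. The potential approximates ωB97M-V/def2-TZVPD. I go back to N2 and its acetyl group. The angle sum at N2 goes from about 355° in the chair to 360° at the saddle point and to about 360° in the boat-like form. At the transition state the twist about C6-N2 (zero when flat) comes to about 5°. Then I read the whole ring. The total pucker of the ring reads 0.57 Å in the transition state, against 0.54 Å in the chair and 0.74 Å in the boat-like form. That is where my path ends. The inverted chair lies beyond this step and was left out.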